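We begin with what the forecaster could see: the structures, the bonds that change, the level, the medium and the question asked. It could see no number of the calculation. On the board we write `C1[CH:2]=[CH:9][CH:5]=[CH:6]1.O=C[C:8]#[C:3]c1ccccc1>>O=C[C:8]1=[C:3](c2ccccc2)[C@@H:6]2C[C@H:2]1[CH:9]=[CH:5]2`.

As drawn, from left to right, this step is a Diels-Alder reaction with an alkyne as the dienophile.

Turning an acyl group about its bond to the alkyne carbon can give more than one saddle point, and only one of them is given here, so its barrier is not shown to be the lowest; a check of eight reactions of amide, aldehyde, trifluoromethyl ketone and diester alkynes (b3lyp-d3bj with def2-svp, up to five starts each) found two to four, the two lowest about the same in height on six, close on two.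

Partner A is `[CH:9]1=[CH:2]C[CH:6]=[CH:5]1`, which bears C2, C5, C6 and C9, and partner B is `O=C[C:8]#[C:3]c1ccccc1`, which bears C3 and C8. Let us read the drawing together. In the five-membered ring of partner A, C2 is double-bonded to C9 and C5 is double-bonded to C6, while a methylene carbon links C2 and C6. In partner B, the triple bond C8-C3 carries the aldehyde on C8 and the phenyl on C3. Two bonds form, C2-C8 and C6-C3. C2 and C6 stay joined through the methylene carbon, so a bridged bicycle closes. C9-C5 rises to a double bond, C2-C9 and C5-C6 drop to single bonds, and C8-C3 ends as a double bond.

Now the reasoning from those structures alone. The forecaster reasoned that the aldehyde would make the alkyne electron-poor. It reasoned that the aldehyde would pull density mainly from C3. The forecaster judged that the phenyl on C3 would blunt that bias. It expected C6-C3 to be somewhat more advanced than C2-C8, with a moderate asymmetry. The forecaster guessed a length for each forming bond, with C6-C3 the shorter. The forecaster argued that partner A should be very reactive, since its ring should hold the diene ends in the right geometry. The forecaster expected the aldehyde to help and the phenyl to add some cost, and it guessed one figure for the barrier from the two. The forecaster concluded that the transition state should sit in the middle of the path, since both bonds should be partly formed and neither partner should be close to product geometry.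

Let us turn to the calculation. It locates a saddle point with a single imaginary frequency of 399i cm-1, and the path runs in one stage. Looking at what moves, C6-C3 makes up 71% of the stretching of the two forming bonds in the imaginary mode, and C2-C8 makes up 29% of the stretching of the two forming bonds in the imaginary mode.

We go to the optimised structure and start at C3, where we find C6-C3 measuring 2.09 Å at the transition state. The forecast of 2.18 Å for C6-C3 is 0.09 Å longer than the calculated value and counts as a hit.

At the aldehyde end of the alkyne we find C2-C8 measuring 2.39 Å. The forecast of 2.32 Å for C2-C8 is 0.07 Å shorter than the calculated value and counts as a hit.

For scale we set beside them C6-C3 measuring 1.55 Å at the product end of the path and C2-C8 measuring 1.54 Å.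

A word on our yardstick: by bond order is meant the Wiberg bond order in the IAO basis, by charge the IAO charge, at B3LYP-D3(BJ)/def2-SVP. How far have the two forming bonds come? The saddle point has C6-C3 with a bond order of 0.41 at the transition state and C2-C8 with a bond order of 0.24. C6-C3 has covered 41% of the way to its product bond order, and C2-C8 has covered 25% of the way to its product bond order. The two forming bonds have made 33% of their change in bond order on average. The blind forecast that the transition state would be central does not hold: the saddle point is early.

What of the bonds inside the partners? Within partner A the saddle point has C2-C9 with a bond order of 1.50 at the transition state, C9-C5 with a bond order of 1.40 and C5-C6 with a bond order of 1.41. Partner B has C8-C3 with a bond order of 2.27.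

Next we bring in energies. Here the level is ωB97M-V/def2-TZVP//B3LYP-D3(BJ)/def2-SVP in the gas phase, energies are told in electronic energy and a barrier is measured from the separated molecules, save where something else is named. We look at the frontier orbitals of the two partners, where the gap from the HOMO of partner B to the LUMO of partner A at B3LYP-D3(BJ)/def2-SVP, 6.4 eV, is larger than the gap from the HOMO of partner A to the LUMO of partner B at B3LYP-D3(BJ)/def2-SVP, 3.7 eV. Across the forming bonds, partner A has given up 0.18 e of charge at the transition state, and partner B has taken up 0.18 e of charge at the transition state.

What does it cost to bring the two molecules into this geometry? The calculation puts partner A at an electronic distortion energy of partner A of 15.8 kcal/mol at B3LYP-D3(BJ)/def2-SVP in the gas phase. Partner B comes with an electronic distortion energy of partner B of 14.7 kcal/mol at B3LYP-D3(BJ)/def2-SVP in the gas phase. Against these stands an electronic interaction energy of -18.5 kcal/mol between the two distorted partners at the transition state at B3LYP-D3(BJ)/def2-SVP in the gas phase. The 15.8 kcal/mol of electronic energy to distort partner A, the 14.7 kcal/mol of electronic energy to distort partner B and the electronic interaction energy of -18.5 kcal/mol between them add up to the barrier of 12.0 kcal/mol in electronic energy above the separated molecules at B3LYP-D3(BJ)/def2-SVP in the gas phase.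

Over the full step we have a reaction energy that comes to -40.6 kcal/mol between the separate, relaxed molecules of the two sides, in electronic energy at ωB97M-V/def2-TZVP//B3LYP-D3(BJ)/def2-SVP in the gas phase.

How high is the climb? The calculation gives a barrier of 16.4 kcal/mol above the separated molecules, in electronic energy at ωB97M-V/def2-TZVP//B3LYP-D3(BJ)/def2-SVP in the gas phase. The blind forecast of 15.0 kcal/mol for the barrier in electronic energy above the separated molecules at ωB97M-V/def2-TZVP//B3LYP-D3(BJ)/def2-SVP in the gas phase lies 1.4 kcal/mol under the calculated value and counts as a hit.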